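Two bonds have to break in `COC(=O)[C:3]1=[C:4](C=O)[CH2:1][O:5][C:8](=O)[CH2:6]1>>COC(=O)[C:3]([C:4](C=O)=[CH2:1])=[CH2:6].O=[C:8]=[O:5]`: C6-C8 and C1-O5. C6-C3 rises to a double bond, C4-C1 rises to a double bond and O5-C8 rises to a double bond, while C3-C4 drops to a single bond. The drawn ring has six members: O5 links C1 to the carbonyl carbon C8, and C6 joins C8 to C3. C3 carries the methyl ester group and C4 the aldehyde group. C8 and O5 leave as `O=C=O`, and the four carbons C3, C4, C1 and C6 remain in the chain of `C=C(C=O)C(=C)C(=O)OC`. The step drawn here, read from left to right, is a retro-hetero-Diels-Alder loss of carbon dioxide from a 3,6-dihydro-2-pyranone to a diene.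

The saddle point and the minima on both sides were optimised at B3LYP-D3(BJ)/def2-SVP, and every other level is a single point on those geometries. How high is the barrier at each level? What reaction energy does each level give? How far does each barrier lie from the one at the geometry's own level?

What follows is electronic energy at B3LYP-D3(BJ)/def2-SVP in the gas phase wherever nothing else is named, with each barrier counted from the reactant at its lowest located minimum. The optimised saddle point carries a barrier in electronic energy above the reactant at its lowest located minimum at B3LYP-D3(BJ)/def2-SVP in the gas phase that comes to 43.9 kcal/mol. The first single point gives a barrier in electronic energy above the reactant at its lowest located minimum at B3LYP/def2-SVP//B3LYP-D3(BJ)/def2-SVP in the gas phase that comes to 45.2 kcal/mol. Two further single points share one functional across two basis sets. The first of this pair gives a barrier in electronic energy above the reactant at its lowest located minimum at M06-2X/6-31G(d)//B3LYP-D3(BJ)/def2-SVP in the gas phase that comes to 52.7 kcal/mol. The second gives a barrier in electronic energy above the reactant at its lowest located minimum at M06-2X/6-311+G(d,p)//B3LYP-D3(BJ)/def2-SVP in the gas phase that comes to 49.1 kcal/mol. The last pair also shares one functional across two basis sets. Its first member comes out with a barrier in electronic energy above the reactant at its lowest located minimum at ωB97X-D/6-311+G(d,p)//B3LYP-D3(BJ)/def2-SVP in the gas phase that comes to 46.8 kcal/mol. Its second member comes out with a barrier in electronic energy above the reactant at its lowest located minimum at ωB97X-D/def2-TZVP//B3LYP-D3(BJ)/def2-SVP in the gas phase that comes to 47.3 kcal/mol.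

Now the reaction energies, in the same sequence of levels. The calculation opens with a reaction energy in electronic energy between the separate, relaxed molecules of the two sides at B3LYP-D3(BJ)/def2-SVP in the gas phase that comes to 4.3 kcal/mol. Next comes a reaction energy in electronic energy between the separate, relaxed molecules of the two sides at B3LYP/def2-SVP//B3LYP-D3(BJ)/def2-SVP in the gas phase that comes to 0.4 kcal/mol. The following pair has a reaction energy in electronic energy between the separate, relaxed molecules of the two sides at M06-2X/6-31G(d)//B3LYP-D3(BJ)/def2-SVP in the gas phase that comes to 8.4 kcal/mol. Its partner has a reaction energy in electronic energy between the separate, relaxed molecules of the two sides at M06-2X/6-311+G(d,p)//B3LYP-D3(BJ)/def2-SVP in the gas phase that comes to 1.7 kcal/mol. The last pair begins with a reaction energy in electronic energy between the separate, relaxed molecules of the two sides at ωB97X-D/6-311+G(d,p)//B3LYP-D3(BJ)/def2-SVP in the gas phase that comes to 0.5 kcal/mol. It closes with a reaction energy in electronic energy between the separate, relaxed molecules of the two sides at ωB97X-D/def2-TZVP//B3LYP-D3(BJ)/def2-SVP in the gas phase that comes to 0.0 kcal/mol.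

The shifts of the barrier take the levels in the same sequence. To begin with, in electronic energy in the gas phase, the change from B3LYP-D3(BJ)/def2-SVP to B3LYP/def2-SVP//B3LYP-D3(BJ)/def2-SVP raises the barrier, counted from the reactant at its lowest located minimum, by 1.3 kcal/mol. For the next single point, in electronic energy in the gas phase, the change from B3LYP-D3(BJ)/def2-SVP to M06-2X/6-31G(d)//B3LYP-D3(BJ)/def2-SVP raises the barrier, counted from the reactant at its lowest located minimum, by 8.8 kcal/mol. Its partner in the pair stands as follows: in electronic energy in the gas phase, the change from B3LYP-D3(BJ)/def2-SVP to M06-2X/6-311+G(d,p)//B3LYP-D3(BJ)/def2-SVP raises the barrier, counted from the reactant at its lowest located minimum, by 5.2 kcal/mol. In the last pair, in electronic energy in the gas phase, the change from B3LYP-D3(BJ)/def2-SVP to ωB97X-D/6-311+G(d,p)//B3LYP-D3(BJ)/def2-SVP raises the barrier, counted from the reactant at its lowest located minimum, by 2.9 kcal/mol. Finally, in electronic energy in the gas phase, the change from B3LYP-D3(BJ)/def2-SVP to ωB97X-D/def2-TZVP//B3LYP-D3(BJ)/def2-SVP raises the barrier, counted from the reactant at its lowest located minimum, by 3.4 kcal/mol.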